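Three bonds between labelled atoms change in `C/[CH:8]=[C:4](\Cl)C(=[OH+])[CH:1]=[CH2:7]>>C[C@H:8]1[CH2:7][CH+:1]C(O)=[C:4]1Cl`: C7-C8 has to be made, while C7-C1 and C4-C8 are drawn double on the left and single on the right, and neither is broken outright. The step drawn here, read from left to right, is a Nazarov cyclisation. The reactant is an open-chain ketone protonated at oxygen: the oxygen atom bears one hydrogen and the formal positive charge, and it is double-bonded to a carbon atom that carries no label. That carbon joins two alkene arms. On one side it is bonded to C1, which bears one hydrogen and is double-bonded to C7, a methylene end. On the other side it is bonded to C4, which bears the chlorine atom and is double-bonded to C8, and C8 bears one hydrogen and the methyl group. The chain from C7 through C1, the unlabelled carbon and C4 to C8 holds five carbon atoms, and C7 and C8 are its two ends. The new bond C7-C8 closes a five-membered carbocycle. In this ring C7 is a methylene group and C8 is a stereocentre with its methyl group and one hydrogen. C1 bears one hydrogen and now carries the formal positive charge. The unlabelled carbon bears a hydroxyl group, its bond to oxygen being drawn single, and it is double-bonded to C4, which retains the chlorine atom. Gas phase, electronic energies, barriers from the reactant at its lowest located minimum; the geometries come from B3LYP-D3(BJ)/def2-SVP. -1.5 kcal/mol: by so much this step's barrier moves from B3LYP/def2-SVP, 23.4 kcal/mol, to B3LYP-D3(BJ)/def2-SVP, 21.9 kcal/mol. Among the 130 steps of its class computed alike the median move is -1.5 kcal/mol; between -2.3 kcal/mol and -0.6 kcal/mol lie eight of ten: this step lies inside that span. The barrier at B3LYP/def2-SVP with the class's median added came within 0.9 kcal/mol of the barrier at B3LYP-D3(BJ)/def2-SVP in eight of ten or more of these steps: allow for as much on a next step of the class. For this step too the sum came within the allowance: 21.9 kcal/mol, 0.0 kcal/mol from its barrier at B3LYP-D3(BJ)/def2-SVP; taken as it is, the barrier at B3LYP/def2-SVP misses that at B3LYP-D3(BJ)/def2-SVP by 1.5 kcal/mol; this step is one of the 130 steps counted.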